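Where between its two ends does the saddle point of this step lie, and how high does it stand? The step as drawn is `CC(C)C[C:6](C1CC1)=[O+:4][BH3-:9]>>CC(C)C[C@@H:6](C1CC1)[O:4][BH2:9]`. As drawn, from left to right, this step is a hydride shift from boron to carbon in the Lewis adduct of a borane and a carbonyl compound.

Begin with the left side. C6 is doubly bonded to O4, which carries a formal positive charge. O4 is bonded to B9, which carries a formal negative charge and three hydrogens, H9 among them. The carbonyl carbon also bears a cyclopropyl group and an isobutyl group. On the right, the former H9 is bonded to C6, now a stereocentre, and O4 links C6 to B9. So one bond forms, H9-C6, and one breaks, B9-H9, while C6-O4 drops to a single bond.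

What has to be known is the position of H9 at the saddle point. The two ends give the scale: the reactant has B9-H9 measuring 1.22 Å at the reactant end of the path, and the product has H9-C6 measuring 1.11 Å at the product end of the path. The optimised saddle point has H9-C6 at 1.97 Å and B9-H9 at 1.25 Å at the transition state.

Do the bond orders tell the same thing as the distances? Here, by bond order is meant the Wiberg bond order in the IAO basis, by charge the IAO charge, at B3LYP-D3(BJ)/def2-SVP. H9-C6 has made 8% of its change in bond order at the transition state, and B9-H9 has made 15% of its change in bond order. The two bonds to O4 stand at this point with C6-O4 with a bond order of 1.34 and B9-O4 with a bond order of 0.61. Which motion carries the system across? The saddle point has a single imaginary frequency of 273i cm-1, and of the stretching of the two forming and breaking bonds in the imaginary mode, H9-C6 makes up 99%.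

Has charge moved on the two atoms that exchange the hydrogen? The reactant has a charge of -0.27 e on B9 at the reactant end of the path and a charge of 0.40 e on C6. The saddle point has a charge of -0.20 e on B9 at the transition state and a charge of 0.44 e on C6.

Where, then, does this point stand on the path? The transition state is early, and the path runs in one stage.

That leaves the height, and a sceptic asks how much it depends on the method. Throughout, energies are given in free energy (low modes after Grimme, 1 atm) at ωB97X-D/def2-TZVP//B3LYP-D3(BJ)/def2-SVP in the gas phase and a barrier is counted from the reactant at its lowest located minimum, unless something else is named. Level after level on the same structures (the saddle point and the minima on both sides, from B3LYP-D3(BJ)/def2-SVP), the barrier in free energy (low modes after Grimme, 1 atm) above the reactant at its lowest located minimum in the gas phase reads 15.1 kcal/mol at B3LYP-D3(BJ)/def2-SVP, 13.4 kcal/mol at M06-2X/6-31G(d), 12.8 kcal/mol at PBE0-D3(BJ)/def2-TZVP, 14.3 kcal/mol at ωB97X-D/6-311+G(d,p) and 14.4 kcal/mol at ωB97X-D/def2-TZVP.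

Where does the step end? It closes with a reaction energy that comes to -27.0 kcal/mol between the reactant and the product, each at its lowest located minimum, in free energy (low modes after Grimme, 1 atm) at ωB97X-D/def2-TZVP//B3LYP-D3(BJ)/def2-SVP in the gas phase.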